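`N/[C:7](=[NH+:5]/[CH2-:8])[C@@H:4](N)[CH3:1]`

An amino group sits on C7, and an amino group, a methyl group and one hydrogen sit on the neighbouring stereocentre C4 in the step `N/[C:7](=[NH+:5]/[CH2-:8])[C@@H:4](N)[CH3:1]>>N/[C:7]([NH:5][CH2:8][CH3:1])=[CH:4]\N`. The class of this step gathers steps that start from one molecule, drawn from a public data set and recomputed alike, in each of which, as here, a carbon-carbon bond forms, a carbon-carbon bond breaks, a carbon-carbon single bond becomes a double bond and a carbon-nitrogen double bond becomes a single bond. The class takes in which changing bonds share an atom and leaves out all else in a structure; in size the members go up to 9 non-hydrogen atoms. The reactant is a neutral open-chain molecule that carries two opposite formal charges on adjacent atoms. N5 bears one hydrogen and the positive charge; it is double-bonded to C7 and single-bonded to C8, a methylene end with the negative charge. The atoms C1, C4, C7, N5 and C8 form a chain as drawn, with the methyl carbon C1 at one end and the methylene carbon C8 at the other. The step joins the two ends of this chain: C8-C1 forms while C1-C4 breaks, and the methyl carbon passes from C4 to C8. In the same step, C7-C4 rises to a double bond and N5-C7 drops to a single bond. At the saddle point the five reacting atoms form a ring. New in the uncharged product is an ethyl group on N5, built from C8 and C1, and C4 is now a doubly bonded carbon bearing one hydrogen and its amino group. Both barriers are electronic energies in the gas phase, counted from the minimum at the reactant end of the path, on geometries from B3LYP-D3(BJ)/def2-SVP. -0.3 kcal/mol: by so much this step's barrier moves from M06-2X/def2-TZVP, 42.6 kcal/mol, to ωB97M-V/def2-TZVP, 42.3 kcal/mol. That move has a median of -1.1 kcal/mol in its class (38 steps computed alike) and runs from -2.1 kcal/mol to -0.3 kcal/mol in eight of ten: this step lies at the upper edge of that span. Add the class's median to a barrier at M06-2X/def2-TZVP: in eight of ten or more of these steps the sum lay within 1.0 kcal/mol of the barrier at ωB97M-V/def2-TZVP; on a next step of the class allow for as much. This step's own barriers, 42.6 kcal/mol at M06-2X/def2-TZVP and 42.3 kcal/mol at ωB97M-V/def2-TZVP, differ by 0.3 kcal/mol; adding the median gives 41.5 kcal/mol and leaves 0.8 kcal/mol: within the allowance; for this one step adding the median widens the miss. This step is one of the 38 steps counted.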